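`[N-:1]=[N+:4]=[O:8].COc1cccc([C:6]#[C:5]C)c1`

At the saddle point the reacting atoms form a ring of five, N1, N4, O8, C5 and C6, and the reaction that brings them into it is `[N-:1]=[N+:4]=[O:8].COc1cccc([C:6]#[C:5]C)c1>>COc1cccc(-[c:6]2[n:1][n:4][o:8][c:5]2C)c1`. As drawn, from left to right, this step is a 1,3-dipolar cycloaddition of nitrous oxide to an alkyne. Nitrous oxide, `[N-:1]=[N+:4]=[O:8]`, is a chain of three atoms: N1 is the terminal nitrogen with the formal negative charge, N4 is the central nitrogen with the formal positive charge, and O8 is the terminal oxygen, with a double bond drawn from N4 to each end. The alkyne `C[C:5]#[C:6]c1cccc(OC)c1` has its triple bond between C5 and C6. C5 bears a methyl group. C6 bears a phenyl ring, and that ring carries a methoxy group meta to C6. Two bonds form, O8-C5 and N1-C6, one at each end of the chain. O8-N4 drops to a single bond, and C5-C6, drawn triple in the alkyne, becomes a double bond. The product `COc1cccc(-[c:6]2[n:1][n:4][o:8][c:5]2C)c1` has a new five-membered ring with no formal charges: C5 now bears oxygen and its methyl group, and C6 bears nitrogen and its phenyl ring. In this class two molecules meet at the saddle point; level, geometries and harmonic frequencies: B3LYP-D3(BJ)/def2-SVP; ideal gases, 298.15 K, 1 atm each; barriers count from the separated molecules. To reach a free energy of activation the electronic barrier is corrected for zero-point energy, for thermal enthalpy and, through minus the temperature times its change, for entropy. The correction of +11.7 kcal/mol carries this step's electronic barrier, 24.4 kcal/mol, to the barrier in free energy, 36.1 kcal/mol. By itself the entropy term is +11.7 kcal/mol: two molecules that moved freely are one unit at the saddle point, and that motion is now vibration. 119 steps counted for the class: a median correction of +11.0 kcal/mol, four in five between +10.5 kcal/mol and +12.3 kcal/mol; this step's correction lies inside that range. The rule to carry over: electronic barrier plus 11.0 kcal/mol gives the barrier in free energy, within 1.3 kcal/mol for at least four in five counted steps. For this step the sum is 35.4 kcal/mol, the computed barrier 36.1 kcal/mol: a gap of 0.7 kcal/mol, inside the margin.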